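Today we have two starting structures on the board: `N[NH:10][CH2:4][C:13](=[O:1])[CH3:7]`, which opens the first reaction, and `[H]/N=[C:2](/N)[CH2:6][CH2:11][NH2:3]`, which opens the second reaction.

Read the molecule of the first reaction from its methyl end. C7 is a methyl carbon, and it sits on C13, the carbonyl carbon, which carries O1 through a double bond. That makes the molecule a ketone. On its other side C13 holds C4, a methylene carbon, and C4 is bonded to N10. N10 carries one hydrogen, H10, and a terminal amino group, so the open end of the molecule is a hydrazine unit, two nitrogens in a row. Count with me: six heavy atoms, and eight bonds to hydrogen, three on C7, two on C4, one on N10 and two on the terminal nitrogen.

The molecule of the second reaction is built around C2. C2 carries an imino group, doubly bonded and with its own hydrogen, an amino group on a single bond, and a two-carbon chain. That arrangement is an amidine. The chain runs from C2 through the methylene carbons C6 and C11 and ends at N3, a primary amino group. Count again: six heavy atoms here too, and nine bonds to hydrogen, one on the imino nitrogen, two on the amino nitrogen, two each on C6 and C11, and two on N3. This molecule holds no oxygen; its three hetero atoms are all nitrogens.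

What becomes of these two molecules? Written out whole, the first reaction is `N[NH:10][CH2:4][C:13](=[O:1])[CH3:7]>>[O+:1]#[C-:13].N[N:10]=[CH2:4].[CH4:7]`. One molecule goes in and three come out. C13 leaves with O1 as carbon monoxide, C4 and N10 stay joined and keep the terminal amino group as the hydrazone of formaldehyde, and C7 ends as methane, with the former H10 as its fourth hydrogen. Three bonds break. C7-C13 and C4-C13 take both carbon neighbours away from C13, and N10-H10 takes the hydrogen off the nitrogen. One bond forms, C7-H10, so the hydrogen that starts on N10 ends on the methyl carbon. Two further bonds change in order and count in neither list: C4-N10 rises to a double bond, and C13-O1 goes from the double bond of the ketone to the triple bond of carbon monoxide. As drawn, that triple bond has a formal positive charge on O1 and a formal negative charge on C13. The bond between the two nitrogens stands on both sides of the arrow, and C4 keeps its two hydrogens. At the transition state, five of the six named atoms form a ring, and a bond that changes lies outside it.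

The second reaction is `[H]/N=[C:2](/N)[CH2:6][CH2:11][NH2:3]>>[CH2:6]=[CH2:11].N=[C:2](N)[NH2:3]`. Here one molecule goes in and two come out. C6 and C11 leave as ethylene, and what stays on C2 is guanidine, a carbon with three nitrogens on it. Two bonds break, C6-C2 and C11-N3, and one forms, C2-N3. C6-C11 rises to a double bond. Trace N3 through the drawing: it starts at the end of the chain, bonded to C11, and it ends on C2, in the place that C6 held. C2 has three neighbours on both sides of the arrow, with N3 standing in for C6. The reacting atoms, C2, C6, C11 and N3, form a ring of four atoms at the saddle point. Every hydrogen ends on the atom that carried it at the start.

And where do the two drawings agree? Each starts from one neutral molecule with six heavy atoms, and each ends as separate small molecules. In each, a carbon with a double bond to a hetero atom gives up carbon neighbours, and in each, one new bond forms. In the ketone, C13 loses two such neighbours. In the amidine, C2 loses one. The differences can be read off just as plainly. The ketone has an oxygen and the amidine has none. The ketone ends as three molecules and the amidine as two. The atom that travels differs too. In the ketone, H10 passes from N10 to C7. In the amidine, N3 passes from C11 to C2. Counting off the two drawings, you find that one or more of the bonds that form or break in the first reaction end at a hydrogen atom, in the second reaction none does; both start from one molecule and end as more than one; the two are paired because their electronic barriers lie within 5.0 kcal/mol, their heavy atoms within three, they share no molecule and are not of one class.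

The level is ωB97M-V/def2-TZVP on geometries from B3LYP-D3(BJ)/def2-SVP in the gas phase throughout; each barrier is counted from the minimum at the reactant end of the path. Temperature 298.15 K; zero-point and thermal terms from a frequency calculation at B3LYP-D3(BJ)/def2-SVP.

From electronic energy to free energy, the first reaction's barrier in kcal/mol reads 79.5 (electronic energy), 73.4 (zero-point energy added), 73.8 (enthalpy), 73.1 (free energy, harmonic, 1 atm), 73.1 (free energy, low modes after Grimme, 1 M).

The second reaction's barrier in kcal/mol: electronic energy 78.8; with zero-point energy 75.9; enthalpy 75.8; free energy (harmonic, 1 atm) 76.2; free energy (low modes after Grimme, 1 M) 76.2.

Look again at the left side of each arrow, the ketone in one drawing and the amidine in the other. Moving the standard state from 1 atm to 1 M leaves both free-energy barriers as they are: in each reaction one species goes in and one saddle point comes out. Apart from the standard state, the last step moves the first reaction's barrier by 0.0 and the second's by 0.0 kcal/mol: the low modes' treatment after Grimme.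

The two barriers, within 1.0 kcal/mol of each other in electronic energy, lie 3.1 kcal/mol apart in free energy (low modes after Grimme, 1 M), the second reaction's the higher. Zero-point energy changes the first reaction's barrier less the second's by -3.2, the step to enthalpy by +0.5, the step to free energy by -1.1 and the last step by 0.0 kcal/mol: -3.8 kcal/mol in all, from +0.7 kcal/mol in electronic energy to -3.1 kcal/mol in free energy (low modes after Grimme, 1 M); a plus raises the first reaction's barrier against the second's. The largest of the four parts is that of zero-point energy; in 81 of every 100 pairs of this kind (a hydrogen at the changing bonds in one reaction alone; both from one molecule to more than one) drawn as this one is, computed alike, in which one step leads at all, the same step leads. Zero-point energy shifts the first reaction's barrier by -6.1 and the second reaction's by -2.9 kcal/mol; 3.2 kcal/mol lies between the two steps, and the lower one is the first reaction's.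

In the ketone, N10-H10 is the bond that breaks at the nitrogen in the middle of the chain, the one that also holds C4 and the terminal amino group. The first reaction has eight modes above 2,500 cm-1 in the reactant and seven at the saddle point; the second has nine and nine; in both the first count equals the number of bonds to hydrogen atoms; N10-H10, the one bond to hydrogen that breaks in the first reaction, stands beside one such mode that is missing at its saddle point; the second reaction has no bond to hydrogen that breaks and keeps every such mode.

Each drawing carries its hydrogens on carbon and nitrogen, and you can part their stretches from everything else: the first reaction's zero-point step has -4.9 from the modes above 2,500 cm-1 and -1.2 kcal/mol from all other modes together, the second's 0.0 and -2.9 kcal/mol: the part of the modes above 2,500 cm-1 is the lower in the first reaction, by 4.9 kcal/mol.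

Take the pair on the board, the ketone that ends as three molecules and the amidine that ends as two: as in 82 of 100 pairs of this kind, the reaction with a hydrogen among the atoms whose bonds form or break has the lower zero-point step; this share is counted over all pairs of the kind, and asks only which zero-point step is the lower. Stretches of bonds to hydrogen make up the modes above 2,500 cm-1; the first reaction's saddle point has one such stretch fewer than the reactant, that of the bond to hydrogen that breaks, and that stretch's zero-point energy comes off the barrier; all other modes together take back 1.7 kcal/mol of the 4.9 kcal/mol that the modes above 2,500 cm-1 put between the two zero-point steps.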